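Take the groups on the reacting atoms, and read them from this reaction as drawn: `[H]/N=[C:1](\N)[N:8]=[C:7](N)[NH2:9]>>N[C:7]#[N:8].N=[C:1](N)[NH2:9]`. In this step, as in every member of its class, a carbon-nitrogen bond forms, two carbon-nitrogen bonds break and a carbon-nitrogen double bond becomes a triple bond; the members are steps that start from one molecule, all from a public data set and recomputed here. Membership goes by the changing bonds and by which of them share an atom, not by what else the molecule bears; the largest member has 9 non-hydrogen atoms.

What sits on the reacting atoms, then? The reactant is a biguanide, one molecule with two carbons, C1 and C7, bridged by N8. C1 carries an imino group and an amino group, and a single bond joins it to N8. C7 carries two amino groups, one of them N9, and a double bond joins it to N8.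

Which bonds change? N9 is the amino group that passes from one carbon to the other: C7-N9 breaks and C1-N9 forms. C1-N8 breaks, and that parts the molecule in two at the bridge. C7-N8 rises to a triple bond. And where do these atoms stand at the saddle point? There C1, N8, C7 and N9 form a ring of four atoms. What is new in the products? C1 now bears three nitrogens, in guanidine, and C7 now bears an amino group and a triple bond to N8, in cyanamide.

In this class one molecule passes through the saddle point; its barriers here are measured from the minimum at the reactant end of the path, at B3LYP-D3(BJ)/def2-SVP, gas phase, on that level's own geometries and harmonic frequencies. To the electronic barrier is added the change in zero-point energy, the energy that a molecule's vibrations keep even at absolute zero. This step's barrier: 87.1 kcal/mol in electronic energy, 85.4 kcal/mol with zero-point energy; the correction is -1.7 kcal/mol. Over 36 counted steps of the class: a median correction of -2.2 kcal/mol, -2.9 kcal/mol to -1.9 kcal/mol for four in five; this step's correction lies over that range. With 2.2 kcal/mol taken off, the electronic barrier met the barrier with zero-point energy within 0.7 kcal/mol in at least four of five counted steps; the same serves for a further step of the class. Tried on this step: 87.1 kcal/mol with 2.2 kcal/mol taken off comes to 84.9 kcal/mol; the calculation gives 85.4 kcal/mol: 0.5 kcal/mol off, inside the margin; the margin is the greater distance from the median to an end of the range, so a step past the end nearer the median may still fall inside it.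

How often such an estimate holds was counted on some computed cases of the class; for further cases it may hold less often.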